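Which bonds have to be made and broken in `CC(C)[C@:8]1(C(F)(F)F)[CH2:1][C:2](=O)[O:9]1>>CC(C)[C:8](C(F)(F)F)=[CH2:1].O=[C:2]=[O:9]`, and what is each molecule on the two sides of this step?

As drawn, from left to right, this step is a loss of carbon dioxide from a beta-lactone ([2+2] cycloreversion to an alkene).

The bonds to break are C1-C2 and C8-O9, and both lie in the ring of the reactant. No pair of atoms that is unbonded in the reactant is bonded in the products. C1-C8 rises to a double bond, and O9-C2 rises to a double bond. The reactant is a four-membered ring made up of C8, C1, C2 and O9. C1 is a methylene carbon lying between C8 and C2. C2 is the carbonyl carbon of the lactone: it is bonded to the ring oxygen O9 and carries a second oxygen outside the ring. C8 is bonded to O9 and C1, and it also bears an isopropyl group and a trifluoromethyl group. It is a stereocentre in the reactant and is none in the alkene. On the product side stand two molecules. One is the alkene, with C1 as its methylene end and C8 as the end that bears the two substituents. The other is carbon dioxide, in which C2 stands between O9 and the former carbonyl oxygen.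

Only the level of the energy changes: the geometries are those of B3LYP-D3(BJ)/def2-SVP; electronic energies in the gas phase are used throughout; each reaction energy is taken between the separate, relaxed molecules of the two sides. At M06-2X/def2-TZVP this step's reaction energy is -9.6 kcal/mol; at ωB97M-V/def2-TZVP it is -8.1 kcal/mol: a shift of +1.5 kcal/mol. Over 172 counted steps of this class, the same change of level shifts the reaction energy by +1.9 kcal/mol in the median, by +1.2 kcal/mol to +2.3 kcal/mol in eight of ten; this step is among those counted and lies inside that span. As to a further step of the class, add 1.9 kcal/mol to the value at M06-2X/def2-TZVP, and the result estimates its reaction energy at ωB97M-V/def2-TZVP, with a margin of 0.7 kcal/mol, that span's farthest reach from its median; that margin is on the change of level alone. Applied to this step, the rule turns -9.6 kcal/mol into -7.7 kcal/mol (plus 1.9 kcal/mol); at ωB97M-V/def2-TZVP the calculation gives -8.1 kcal/mol, 0.4 kcal/mol away, inside the margin.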